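`CC[C:4]#[N+:5][CH2-:9].CO[C:2]#[CH:3]>>CC[C:4]1=[N:5][CH2:9][CH:3]=[C:2]1OC`

`CC(C)(C)[C:4]#[N+:5][CH2-:9].CO[C:2]#[CH:3]>>CO[C:2]1=[CH:3][CH2:9][N:5]=[C:4]1C(C)(C)C`

Taken from left to right as drawn, each of the two reactions is a 1,3-dipolar cycloaddition of a nitrile ylide to an alkyne.

Both reactions use the same alkyne, with a methoxy group on C2 and a hydrogen on C3. Each of them, the ethyl member and the tert-butyl member alike, has two molecules on its left-hand side: that alkyne and a nitrile ylide, whose atoms run from the methylene end C9 through N5 to C4. In the ylide as drawn, N5 carries a formal plus charge and C9 a formal minus charge. The right-hand side of each reaction is one neutral molecule built on a five-membered ring. Set against the left-hand side, it has two new bonds: C4-C2 forms, and C9-C3 forms. These tie the two ends of the ylide to the two ends of the alkyne. No link between two atoms is lost outright. C2-C3 is a triple bond on the left and a double bond on the right, and the carbon-nitrogen triple bond of the ylide is a double bond in the ring. The one group that is changed is the group on C4: ethyl in the ethyl member, tert-butyl in the tert-butyl member. On both sides of each reaction it sits directly on C4, one of the atoms whose bonds change.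

Two reaction energies within 1.0 kcal/mol of each other are too close to call; otherwise the more negative one is named as the lower; gas phase and electronic energy are common to the four reaction energies; either member's reaction energy is a difference between the separate, relaxed molecules of the two sides: right-hand side less left-hand side; the four numbers rest on the structures optimised at B3LYP-D3(BJ)/def2-SVP.

At B3LYP/def2-SVP the reaction energy of the ethyl member is -97.8 kcal/mol and that of the tert-butyl member -96.4 kcal/mol: a difference of 1.4 kcal/mol, and the ethyl member lies lower.

At B3LYP-D3(BJ)/def2-SVP, -103.6 kcal/mol is computed as the reaction energy of the ethyl member, -103.6 kcal/mol as that of the tert-butyl member; the two are the same to the tenth: too close to call.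

The tert-butyl member's reaction energy less the ethyl member's equals the energy of an exchange on paper, in which the tert-butyl member's reaction runs forwards and the ethyl member's backwards.

The step from B3LYP/def2-SVP to B3LYP-D3(BJ)/def2-SVP changes the reaction energy of the ethyl member by -5.8 kcal/mol and that of the tert-butyl member by -7.2 kcal/mol; that takes the difference from +1.4 kcal/mol to 0.0 kcal/mol: a change of 1.4 kcal/mol.

Within the class (330 counted pairs from 305 reactions), one reaction energy shifts by 7.0 kcal/mol and a pair's difference by 0.7 kcal/mol (median sizes); in eight pairs out of ten the difference changes by 1.4 kcal/mol at most; ranking is possible at B3LYP/def2-SVP for 218 pairs: at B3LYP-D3(BJ)/def2-SVP the ranking comes out the same in 161, opposite in 1, too close to call in 56; this pair was itself counted for the class.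

For a pair of the class that was not counted, the difference at B3LYP/def2-SVP is kept as the estimate at B3LYP-D3(BJ)/def2-SVP, with 1.4 kcal/mol either way covering eight cases out of ten; of the 218 ranked pairs the ranking survives in 161; one reaction energy alone shifts by 7.0 kcal/mol in the median, at least double the 0.7 kcal/mol of a difference; the 1.4 kcal/mol reflects how the differences scatter, not how accurate either level is.

This pair's own difference changes by 1.4 kcal/mol between the two settings, within the rule's 1.4 kcal/mol; and a ranking is possible at B3LYP/def2-SVP (the ethyl member lower) but not at B3LYP-D3(BJ)/def2-SVP.

How often such an estimate holds was counted on some computed cases of the class; for further cases it may hold less often.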